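`CC(C)[C:7]#[N+:2][O-:3].CS[C:9]#[C:6]C>>CS[c:9]1[c:7](C(C)C)[n:2][o:3][c:6]1C`

`CC(C)[C:7]#[N+:2][O-:3].C[C:6]#[C:9]Br>>CC(C)[c:7]1[n:2][o:3][c:6](C)[c:9]1Br`

As drawn, from left to right, either reaction is a 1,3-dipolar cycloaddition of a nitrile oxide to an alkyne.

What stays the same in both reactions is the nitrile oxide. Its C7 carries an isopropyl group and is triple-bonded to N2, which bears the positive formal charge; N2 is bonded to O3, which bears the negative formal charge. The alkyne partners also share a common frame: a triple bond joins C9 and C6, C6 carries a methyl group, and neither alkyne carbon bears hydrogen. Two bonds form in each reaction, C7-C9 and O3-C6, and no bond breaks as drawn. The carbon end of the nitrile oxide thus bonds to C9, and its oxygen end bonds to the methyl-bearing C6. The triple bonds C7-N2 and C9-C6 of the reactants are drawn as ring bonds in the products. The one group that is changed stands on C9: a methylthio group in the methylthio member and a bromine atom in the bromo member. It sits directly on an atom of the new bond C7-C9. Each product is an isoxazole, a ring of five atoms running O3, N2, C7, C9, C6, with every substituent on the atom that carried it in the reactant.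

All barriers here are electronic energies from one level, B3LYP-D3(BJ)/def2-SVP; two barriers that lie 1.0 kcal/mol or less apart count as too close to call; the geometries come from the gas phase for both media; the two barriers have the same kind of zero: the separated molecules.

In the gas phase the calculation gives 8.9 kcal/mol for the methylthio member and 10.0 kcal/mol for the bromo member: the two lie 1.1 kcal/mol apart, and the methylthio member has the lower barrier.

The methylthio member's barrier stands at 11.7 kcal/mol and the bromo member's at 12.8 kcal/mol in a conductor-like polarizable continuum model of acetonitrile, a gap of 1.1 kcal/mol with the methylthio member as the lower.

The change from the gas phase to the conductor-like model of acetonitrile moves the methylthio member's barrier by +2.8 kcal/mol and the bromo member's by +2.8 kcal/mol; the gap, the bromo member's barrier less the methylthio member's, stays at +1.1 kcal/mol: unchanged to the tenth.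

With 244 pairs of 171 reactions of this class counted, the same change of medium moves a barrier by 2.0 kcal/mol in the median and a pair's gap by 0.4 kcal/mol, sizes without sign; eight of ten gaps move by 0.9 kcal/mol or less; of the 130 pairs with a called gap in the gas phase the order is the same in the conductor-like model of acetonitrile for 107, the other way round for none and too close to call for 23; the class's count takes in this pair too.

Where a further pair of the class comes in, carry the gap over from the gas phase to the conductor-like model of acetonitrile unchanged and allow 0.9 kcal/mol, which covers eight cases of ten; against a gap's 0.4 kcal/mol, a barrier's own median move is 2.0 kcal/mol: twice as much or more; how true the continuum model is lies outside these numbers.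

This pair's gap moves by 0.0 kcal/mol, within the allowance of 0.9 kcal/mol; the order of the two holds, with the methylthio member the lower in the gas phase as in the conductor-like model of acetonitrile.

How often such an estimate holds was counted on some computed cases of the class; for further cases it may hold less often.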